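Note to self on this pair. Both reactions use the same dipole, `CC(C)=[N+]=[N-]`, and the first reaction as drawn is `C[C:7](C)=[N+:5]=[N-:8].COC(=O)C[C:6](C)=[CH2:9]>>COC(=O)C[C@:6]1(C)[C:7](C)(C)[N:5]=[N:8][CH2:9]1`. The alkene there is `COC(=O)C[C:6](C)=[CH2:9]`; in the second reaction it is `C[C:6](C1OCCO1)=[CH2:9]`. C7 carries two methyl groups. C6 carries one methyl group plus the group that varies, and C9 is a bare methylene end. In the (methoxycarbonyl)methyl member a methylene stands between C6 and the ester group. In the 1,3-dioxolan-2-yl member the ring carbon sits directly on C6, with two oxygens and a hydrogen on it. So the change lands on an atom that gains a bond. C7-C6 forms, N8-C9 forms, and C7-N5 and C6-C9 drop to a single bond. The new ring has five atoms: C6, C7, N5, N8 and C9.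

The forecaster judged the electronic effects of the two groups to be comparable. It expected the ester arm to rotate away from the two methyl groups on C7. The forecaster reasoned that the dioxolane ring could not swing aside as easily, and that the forming C7-C6 bond would feel more compression there. The forecaster concluded that the (methoxycarbonyl)methyl member would have the lower barrier by a margin.

The level is ωB97M-V/def2-TZVP//B3LYP-D3(BJ)/def2-SVP in the gas phase, the energies are given in electronic energy and a barrier is counted from the separated molecules, unless something else is named. On the order of the pair, the blind forecast that the (methoxycarbonyl)methyl member would have the lower barrier does not hold: the barrier in electronic energy above the separated molecules at ωB97M-V/def2-TZVP//B3LYP-D3(BJ)/def2-SVP in the gas phase for the 1,3-dioxolan-2-yl member, 13.6 kcal/mol, is lower than that for the (methoxycarbonyl)methyl member, 16.3 kcal/mol. The blind forecast of 1.5 kcal/mol for the gap by which the (methoxycarbonyl)methyl member would lie below the other, both barriers taken in electronic energy above the separated molecules at ωB97M-V/def2-TZVP//B3LYP-D3(BJ)/def2-SVP in the gas phase, came out 4.2 kcal/mol too large. From the one member to the other, the barrier in electronic energy above the separated molecules at ωB97M-V/def2-TZVP//B3LYP-D3(BJ)/def2-SVP in the gas phase of the 1,3-dioxolan-2-yl member lies 2.7 kcal/mol below that of the (methoxycarbonyl)methyl member.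

Now the transition states, where by bond order is meant the Wiberg bond order in the IAO basis, at B3LYP-D3(BJ)/def2-SVP. The varied group stands on C6. The bond to ask about is C7-C6, with N8-C9 beside it. N8-C9 and C7-C6 are about equally far along at the transition state of the (methoxycarbonyl)methyl member, and N8-C9 and C7-C6 are about equally far along at the transition state of the 1,3-dioxolan-2-yl member. As for the place of the saddle point on the path, the transition state is early in both members. Across the pair, the two members are about the same in the mean share of their change in bond order that the two forming bonds have made, the share of its change in bond order that C7-C6 has made, the share of its change in bond order that N8-C9 has made and the synchronicity, all at the transition state.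

The products are `COC(=O)C[C@@]1(C)CN=NC1(C)C` and `CC1(C)N=NC[C@@]1(C)C1OCCO1`. For the end of the step, the reaction energy in electronic energy between the separate, relaxed molecules of the two sides at ωB97M-V/def2-TZVP//B3LYP-D3(BJ)/def2-SVP in the gas phase for the 1,3-dioxolan-2-yl member, -42.1 kcal/mol, is lower than that for the (methoxycarbonyl)methyl member, -39.5 kcal/mol. For comparison, the barrier in electronic energy above the separated molecules at B3LYP-D3(BJ)/def2-SVP in the gas phase for the 1,3-dioxolan-2-yl member, 9.6 kcal/mol, is lower than that for the (methoxycarbonyl)methyl member, 12.5 kcal/mol.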